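Which groups sit on or next to the reacting atoms of `C[c:2]1oc(=O)[cH:8][cH:7][cH:3]1.CS[C:6]#[CH:4]>>CS[C:6]1=[CH:4][C@H:8]2C(=O)O[C@:2]1(C)[CH:3]=[CH:7]2`? The pyrone `C[c:2]1[cH:3][cH:7][cH:8]c(=O)o1` is a six-membered ring of five carbons and one oxygen. C2 bears a methyl group and is bound to the ring oxygen, and that oxygen is bound in turn to the carbonyl carbon of the ring. C8, at the other end of the carbon stretch, bears a hydrogen and is bound to the same carbonyl carbon. Between them stand C3 and C7, each with one hydrogen. In the alkyne `[CH:4]#[C:6]SC`, C6 bears a methylthio group and C4 bears a hydrogen.

The step drawn here, read from left to right, is a Diels-Alder reaction of a 2-pyrone with an alkyne.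

Which bonds are new? Two bonds form and, as drawn, none breaks. C2-C6 joins the carbon with the methyl group and the ring oxygen to the carbon with the methylthio group. C8-C4 joins the carbon beside the carbonyl group to the hydrogen-bearing carbon of the alkyne.

What happens to the bonds already there? In the drawing of the pyrone, C3-C2 and C8-C7 are double bonds and C7-C3 is a single bond. In the product, C3-C2 drops to a single bond, C8-C7 drops to a single bond, and C7-C3 rises to a double bond. C4-C6 goes from a triple bond to a double bond, and it keeps the methylthio group on C6.

What is left at the end? The product `CS[C:6]1=[CH:4][C@@H:8]2[CH:7]=[CH:3][C@@:2]1(C)OC2=O` is bicyclic, with C2 and C8 as its bridgeheads. C2 now carries the methyl group, the ring oxygen, C3 and C6. C8 carries its hydrogen, the carbonyl carbon, C7 and C4. Three bridges of two atoms each link these two carbons: C3 and C7, C6 and C4, and the ring oxygen with the carbonyl carbon, which remain an ester group.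

Counted from the complex of the two partners, the energies are electronic, at B3LYP-D3(BJ)/def2-SVP in the gas phase; how far a bond has come is measured by the share made of its change in Wiberg bond order from end to end of the path. The barrier comes to 23.9 kcal/mol, the reaction energy to -30.4 kcal/mol. The saddle point has C8-C4 at 2.12 Å (bond order 0.38) and C2-C6 at 2.38 Å (bond order 0.27). At the saddle point the two forming bonds have come 33% of their way on the mean; its class, 375 steps computed alike, has a median of 33%, with eight of ten from 31% to 34%: this step lies at that median. Of these steps the half with a reaction energy of -32.2 kcal/mol or under has its saddle points at a median of 32%, the other half at 34%: in this class the bonds have come less far at the saddle points of the more downhill steps; this step is of the less downhill half. Three classes, computed alike and ordered by their median reaction energies, each with that median and, behind it, the median of how far the bonds have come at its saddle points: an addition of a singlet carbene to an alkene (cyclopropanation), 40 steps: -47.4 kcal/mol, 34%; this step's class, 375 steps: -32.2 kcal/mol, 33%; a four-electron ring opening of a 1-azetine, 354 steps: -6.3 kcal/mol, 47%. In this step's class the bonds have come within 2 points of the class's median in eight of ten or more of the steps: so much to allow for on a next step of the class; less far the more downhill that next step is.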